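Groups on the reacting atoms first, straight off the drawing: `FC(F)(F)[C:7]#[N+:3][O-:6].FC(F)(F)/[N:4]=[CH:5]/c1ccccc1>>FC(F)(F)[C:7]1=[N:3][O:6][C@H:5](c2ccccc2)[N:4]1C(F)(F)F`. As drawn, from left to right, this step is a 1,3-dipolar cycloaddition of a nitrile oxide to an imine. Left-hand molecule, the nitrile oxide `[O-:6][N+:3]#[C:7]C(F)(F)F`: C7 carries a trifluoromethyl group and has a drawn triple bond to N3, N3 bears the formal plus charge, and O6 on N3 bears the formal minus charge. Right-hand molecule, the imine `FC(F)(F)/[N:4]=[CH:5]/c1ccccc1`: N4 carries a trifluoromethyl group directly on the nitrogen, C5 carries one hydrogen and a phenyl group, and N4 and C5 share a double bond. Two bonds form: C7-N4 joins the nitrile oxide carbon to the imine nitrogen, and O6-C5 joins the nitrile oxide oxygen to the imine carbon. N4-C5 drops to a single bond. C7-N3 is drawn as a triple bond on the left and as a double bond on the right. The product `FC(F)(F)[C:7]1=[N:3][O:6][C@H:5](c2ccccc2)[N:4]1C(F)(F)F` has a five-membered ring, running C7, N3, O6, C5, N4 and back to C7. Both formal charges are gone from its drawing. N4 ends with three single bonds, to C7, to C5 and to its trifluoromethyl group. C5 is now a stereocentre with four different neighbours: hydrogen, the phenyl group, O6 and N4. The drawing gives one configuration there. The level is B3LYP-D3(BJ)/def2-SVP throughout, and the kind of energy is electronic; no structure was relaxed in a solvent model: each such model acts on the gas-phase geometries as they are; each barrier stands above the separated molecules. For this step a barrier of 6.3 kcal/mol in the gas phase stands beside one of 8.2 kcal/mol in a conductor-like polarizable continuum model of acetonitrile; that makes a shift of +1.9 kcal/mol. Taking the 73 counted steps of the class together, the median shift of the barrier is +2.2 kcal/mol; eight of ten lie between +0.6 kcal/mol and +3.2 kcal/mol; this step belongs to those counted and lies within that span. Turning to a further step of this class, add 2.2 kcal/mol to the value in the gas phase, and the result estimates that step's barrier in the conductor-like model of acetonitrile; the margin on that is 1.6 kcal/mol, the span's greatest distance from the median; the margin takes up the spread of the shift: how near a continuum model comes to a real solvent is another matter; the margin of this class is larger than half of its median shift (1.6 kcal/mol against 2.2 kcal/mol): in eight of ten counted steps the barrier shifts the same way, by +0.6 kcal/mol at one end and +3.2 kcal/mol at the other. For the step at hand, 6.3 kcal/mol plus 2.2 kcal/mol gives 8.5 kcal/mol, beside 8.2 kcal/mol computed in the conductor-like model of acetonitrile; the two lie 0.3 kcal/mol apart, inside the margin; the barrier in the gas phase, left as it is, lies 1.9 kcal/mol from the value computed in the conductor-like model of acetonitrile.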